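Student: In `[H]/[N:5]=[C:1](\O)[CH:4]1[N:2]=[C:3]1C(N)=O>>NC(=O)[c:3]1[n:2][cH:4][c:1](O)[nH:5]1`, how does the small ring become a five-membered ring?

Tutor: Start at the reactant end and read the left-hand structure slowly. The three-membered ring holds C3, N2 and C4, with a double bond between C3 and N2. C3 carries the amide group. C4 carries one hydrogen and the side-chain carbon C1. C1 bears a hydroxyl group and is double-bonded to N5, which has a hydrogen of its own.

Now read the right-hand structure. Its ring has five atoms: C3, N2, C4, C1 and N5. The amide group is still on C3, the hydroxyl group is still on C1, and N5 and C4 each keep their hydrogen. Comparing the two drawings, two bonds are at stake: N5-C3 forms and C3-C4 breaks. The new bond closes the five-membered ring, and the broken one opens the three-membered ring.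

For the energies, the level is B3LYP-D3(BJ)/def2-SVP in the gas phase and the energies are given in electronic energy, unless something else is named; a barrier is counted from the minimum at the reactant end of the path. For the bonds, bond orders are Wiberg bond orders in the IAO basis and charges are IAO charges. Four other pairs of atoms stay bonded while their computed bond orders shift: N5-C1, C1-C4, C4-N2 and C3-N2.

Now follow N5-C3 and C3-C4 along the path. At 1% of the stretch of the path in which the bonds change the electronic energy at B3LYP-D3(BJ)/def2-SVP in the gas phase is 18.8 kcal/mol above the minimum at the reactant end of the path, with N5-C3 at 2.36 Å (bond order 0.07), C3-C4 at 1.45 Å (0.91).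

Where on the path does the transition state lie? The transition state lies at 77% of the stretch of the path in which the bonds change.

How high does it stand? The climb comes out as a 51.5 kcal/mol barrier in electronic energy above the minimum at the reactant end of the path at B3LYP-D3(BJ)/def2-SVP in the gas phase. Beside it stands a 50.3 kcal/mol barrier in electronic energy above the minimum at the reactant end of the path at ωB97M-V/def2-TZVP//B3LYP-D3(BJ)/def2-SVP in the gas phase.

And how far have the bond changes come at that point? Judged by how far the bond changes have come, the transition state is late.

Do N5-C3 and C3-C4 change together or one after the other? Along the path N5-C3 changes before C3-C4.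

Where does each of the two reach the midpoint of its change? N5-C3 reaches half of its change at 54% of the stretch of the path in which the bonds change, and C3-C4 reaches half of its change at 76% of that stretch.

Turn once again to N5-C3 and C3-C4, at the close of the stretch. At 97% of the stretch of the path in which the bonds change the electronic energy at B3LYP-D3(BJ)/def2-SVP in the gas phase is 35.1 kcal/mol above the minimum at the reactant end of the path, with N5-C3 at 1.45 Å (bond order 1.06), C3-C4 at 1.93 Å (0.08). The point at 97% of that stretch is not the path's end: its energy stands 93.1 kcal/mol above the minimum at the product end of the path. The step as a whole has a -58.0 kcal/mol reaction energy in electronic energy between the minima at the two ends of the path at B3LYP-D3(BJ)/def2-SVP in the gas phase.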